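`CN(C)C(=O)[C:7]1=[CH:3][N:6](C)[C:1](=[O:8])[C:9]1=O`

Two bonds have to break, N6-C1 and C1-C9, and none has to be made, in this step: `CN(C)C(=O)[C:7]1=[CH:3][N:6](C)[C:1](=[O:8])[C:9]1=O>>CN(C)C(=O)[C:7](/[CH:3]=[N:6]/C)=[C:9]=O.[C-:1]#[O+:8]`.

Let us read the left side slowly, as we have it on the board. C1 carries O8 and stands in a ring of five atoms with N6, C3, C7 and C9. N6 carries a methyl group, C7 carries the dimethylamide group, and C9 has an oxygen of its own. With N6-C1 and C1-C9 gone, C1 departs with O8 as carbon monoxide, and the ring is open. On the right we read an open chain. N6-C3 rises to a double bond, C9-C7 rises to a double bond, C7-C3 drops to a single bond, and in the carbon monoxide C1-O8 rises to a triple bond.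

The step drawn here, read from left to right, is a loss of carbon monoxide from a pyrrole-2,3-dione to an imidoylketene.

We have the saddle point and the minima on both sides from an optimisation at B3LYP-D3(BJ)/def2-SVP. Each of the three other levels is a single point on those structures. What does it cost to take this ring apart? How high is the saddle point at the level of its own geometry, what does each of the other levels do to that number, and what separates the two sides once the molecules are apart?

Before we write an energy on the board, we fix the convention: unless something else is named, an energy here is an electronic energy at B3LYP-D3(BJ)/def2-SVP in the gas phase and a barrier is counted from the reactant at its lowest located minimum.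

We begin with the shifts and take them one level at a time. Going from B3LYP-D3(BJ)/def2-SVP to B3LYP/6-31G(d)//B3LYP-D3(BJ)/def2-SVP, in electronic energy in the gas phase, lowers the barrier, counted from the reactant at its lowest located minimum, by 2.6 kcal/mol. Next on the board, going from B3LYP-D3(BJ)/def2-SVP to M06-2X/def2-TZVP//B3LYP-D3(BJ)/def2-SVP, in electronic energy in the gas phase, lowers the barrier, counted from the reactant at its lowest located minimum, by 2.1 kcal/mol. We finish the column of shifts with the third: going from B3LYP-D3(BJ)/def2-SVP to ωB97X-D/def2-SVP//B3LYP-D3(BJ)/def2-SVP, in electronic energy in the gas phase, raises the barrier, counted from the reactant at its lowest located minimum, by 6.8 kcal/mol.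

Now we write down the barriers themselves, with the geometry's own level at the head of the column. For this ring opening the calculation has a 42.4 kcal/mol barrier above the reactant at its lowest located minimum, in electronic energy at B3LYP-D3(BJ)/def2-SVP in the gas phase. Beneath it we put a 39.8 kcal/mol barrier above the reactant at its lowest located minimum, in electronic energy at B3LYP/6-31G(d)//B3LYP-D3(BJ)/def2-SVP in the gas phase. The next line carries a 40.3 kcal/mol barrier above the reactant at its lowest located minimum, in electronic energy at M06-2X/def2-TZVP//B3LYP-D3(BJ)/def2-SVP in the gas phase. The bottom line of the column carries a 49.2 kcal/mol barrier above the reactant at its lowest located minimum, in electronic energy at ωB97X-D/def2-SVP//B3LYP-D3(BJ)/def2-SVP in the gas phase.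

Now we turn to the two ends of the path, with the open chain and carbon monoxide drawn apart on the right of the board. We keep the same order of levels. The geometry's own level has a 38.6 kcal/mol reaction energy between the separate, relaxed molecules of the two sides, in electronic energy at B3LYP-D3(BJ)/def2-SVP in the gas phase. Beneath it we put a 32.4 kcal/mol reaction energy between the separate, relaxed molecules of the two sides, in electronic energy at B3LYP/6-31G(d)//B3LYP-D3(BJ)/def2-SVP in the gas phase. The next line carries a 28.3 kcal/mol reaction energy between the separate, relaxed molecules of the two sides, in electronic energy at M06-2X/def2-TZVP//B3LYP-D3(BJ)/def2-SVP in the gas phase. The bottom line carries a 41.2 kcal/mol reaction energy between the separate, relaxed molecules of the two sides, in electronic energy at ωB97X-D/def2-SVP//B3LYP-D3(BJ)/def2-SVP in the gas phase.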